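Which bonds change in `O=[C:6]=[C:2](Cl)Cl.CC(=O)[C:3]#[C:1][Si](C)(C)C>>CC(=O)[C:3]1=[C:1]([Si](C)(C)C)[C:6](=O)[C:2]1(Cl)Cl`, and how far does its barrier shift?

As drawn, from left to right, this step is a [2+2] cycloaddition of a ketene with an alkyne to a cyclobutenone.

Start with the bonds. Two have to form, C2-C3 and C6-C1, and none of the drawn bonds breaks outright. C2-C6, the carbon-carbon double bond of the ketene, drops to a single bond. C1-C3, the triple bond of the alkyne, becomes a double bond.

Now look at what sits on these atoms. In the ketene, C6 also carries a doubly bonded oxygen atom, and C2 carries two chlorine atoms. In the alkyne, C3 bears an acetyl group and C1 bears a trimethylsilyl group. The new bond C2-C3 therefore joins the dichlorinated carbon to the acetyl-bearing carbon, and the new bond C6-C1 joins the ketene's carbonyl carbon to the silyl-bearing carbon. The product has a ring of four carbons, with C6 as the ring's carbonyl carbon and the carbonyl of the acetyl group outside the ring.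

One level serves throughout, B3LYP-D3(BJ)/def2-SVP, and the energies are electronic; the structures are the gas-phase ones throughout, and a solvent model is laid on them in single-point calculations; as its zero a barrier has the separated molecules. For this step the calculation gives a barrier of 6.2 kcal/mol in the gas phase and of 5.2 kcal/mol in a conductor-like polarizable continuum model of acetonitrile, and the shift is -1.0 kcal/mol. With 99 steps of this class counted, the same change of medium shifts the barrier by -1.7 kcal/mol in the median, and by -3.1 kcal/mol to -0.4 kcal/mol in eight of ten; this step belongs to those counted and lies within that span. With a further step of the class in view, the barrier in the conductor-like model of acetonitrile is estimated as the one in the gas phase less 1.7 kcal/mol, the margin being 1.4 kcal/mol, the span's greatest distance from the median; no error of a continuum model is in that margin, only the spread of the shift; more than half of the median shift is margin here (1.4 kcal/mol of 1.7 kcal/mol): the direction carries to a further step, the size much less so. Worked through for this step, 6.2 kcal/mol less 1.7 kcal/mol equals 4.5 kcal/mol; the calculation in the conductor-like model of acetonitrile gives 5.2 kcal/mol, a distance of 0.7 kcal/mol, inside the margin; the barrier in the gas phase, left as it is, lies 1.0 kcal/mol from the value computed in the conductor-like model of acetonitrile. B3LYP-D3(BJ)/def2-SVP puts this step's gas-phase barrier too low: on the same geometries ωB97M-V/def2-TZVP gives 15.6 kcal/mol.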